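On seeing `c1nc2c(c(n1)N)nc(n2[C@H]1[C@@H]([C@H](O)[C@H](O1)CO)O)[C:7]#[CH:3].[N-:8]=[N+:9]=[N:5]C1CCCCC1>>c1(n([C@@H]2O[C@@H]([C@H]([C@H]2O)O)CO)c2ncnc(N)c2n1)-[c:7]1[n:8][n:9][n:5]([cH:3]1)C1CCCCC1`, the forecaster thought that both new bonds would form at a single transition state. Read left to right, the step is a cycloaddition of an azide to a terminal alkyne that gives the 1,4-triazole. In the substrate the alkyne carbons are C3, which carries hydrogen, and C7, which carries the fused ring system. In the cyclohexyl azide the ring stands on N5, and N8 is the terminal nitrogen. In the product C3 is bonded to N5 and C7 is bonded to N8.

The forecaster had the structures, the bonds that change, the method and the questions, and no number. The forecaster reasoned that the azide would have to bend strongly and that the alkyne would have to lose linearity before much bonding was repaid. It expected both forming bonds to be long at the transition state because triazole formation should release a large amount of energy. The forecaster judged the purine an electron-poor heteroaryl group, and it reasoned that this group should polarise the alkyne modestly and conjugate with the developing system. That effect should lower the barrier by a small amount. The forecaster reasoned that dispersion and weak contacts between the azide and the sugar hydroxyl groups or the purine might stabilise the bound partners, and that some of this stabilisation would be lost at the saddle point. The forecaster expected that loss to offset the electronic gain.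

The forecaster thought C3 unhindered and the more electrophilic end of the polarised alkyne, and it thought C7 encumbered by the purine and its neighbouring ribose ring. It expected C3-N5 to be the more advanced bond despite the cyclohexyl group on N5, and it expected C7-N8 to be the less advanced because the terminal nitrogen would be only loosely engaged with the substituted carbon. The forecaster concluded with one figure for the barrier and one length for each forming bond.

Geometries and energies come from a neural network potential, OrbMol v2. The potential imitates ωB97M-V with def2-TZVPD. Energies and geometries both carry a correction from a small network taught on like steps at the potential's target DFT level. Barriers are counted from the complex of the two partners, in gas-phase electronic energy. For the step as a whole the calculation returns a -74.8 kcal/mol reaction energy, from start to end of the path. The energy of the transition state comes out as a barrier of 22.9 kcal/mol. The blind guess of 21.0 kcal/mol for the barrier lies 1.9 kcal/mol under the calculated value. The barrier counts from one arrangement and conformer of the partners, and a lower one is not ruled out.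

The geometry comes next, and with it the bonding. GFN2-xTB supplied both the charges and the Wiberg bond orders. The two forming bonds show a bond order of 0.27 for C3-N5 in the transition state and a bond order of 0.21 for C7-N8. Within the alkyne and azide units the same structure has a bond order of 2.54 for C3-C7, a bond order of 1.49 for N5-N9 and a bond order of 2.09 for N9-N8.

The new bonds of the triazole ring provide the reference for the distances, with a C3-N5 distance of 1.34 Å at the path's product end and C7-N8 measuring 1.36 Å at the end of the path. The computed saddle point has C3-N5 measuring 2.08 Å. The forecast of 2.10 Å for C3-N5 is 0.02 Å longer than the calculated value. The other forming bond appears with C7-N8 measuring 2.26 Å at the saddle. The forecast of 2.27 Å for C7-N8 is 0.01 Å longer than the calculated value.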